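Which groups sit on or next to the reacting atoms in `O=[S@@:1]1[CH2:9][C:7](Cl)=[CH:2][CH2:5][O:4]1>>O=[S:1]=[O:4].Cl[C:7](=[CH2:9])[CH:2]=[CH2:5]`? S1 bears a doubly bonded oxygen outside the ring, and it is a stereocentre as drawn. O4 links S1 to C5. C5 and C9 are methylene groups, C2 carries one hydrogen, and C7 carries the chlorine atom. The one carbon-carbon double bond of the reactant joins C7 and C2, so the chlorine sits on an alkene carbon that is bonded to C9.

The step drawn here, read from left to right, is a retro-hetero-Diels-Alder loss of sulfur dioxide from a sultine to a diene.

What is the reactant built from? `O=[S@@:1]1[CH2:9][C:7](Cl)=[CH:2][CH2:5][O:4]1` is a six-membered ring of one sulfur, one oxygen and four carbons, running S1, C9, C7, C2, C5, O4 and back to S1. S1 and O4 are neighbours in that ring.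

Which bonds change? Two bonds break: C9-S1 and C5-O4. Each of them joins a methylene carbon to a ring heteroatom. No bond forms between atoms that were unbonded in the reactant. C9-C7 rises to a double bond, C2-C5 rises to a double bond, and O4-S1 rises to a double bond. C7-C2 drops to a single bond.

What is new in the products? The ring is gone, and two molecules stand in its place: `O=[S:1]=[O:4]`, in which S1 holds two doubly bonded oxygens, and the open-chain diene `[CH2:5]=[CH:2][C:7](=[CH2:9])Cl`, with methylene ends at C9 and C5.

What shape does the step take? At the saddle point of the calculation the reacting atoms form a ring of six atoms, and the shape is endo.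

Barriers from the reactant at its lowest located minimum, in electronic energy, in the gas phase, on geometries optimised at B3LYP-D3(BJ)/def2-SVP.

The barrier of this step: 22.1 kcal/mol at B3LYP/def2-SVP; 21.3 kcal/mol at B3LYP-D3(BJ)/def2-SVP; the move, -0.8 kcal/mol. Of its class 78 steps are computed alike: for them that move has a median of -0.6 kcal/mol, and eight of ten lie between -2.1 kcal/mol and +0.3 kcal/mol: this step lies inside that span. In eight of ten or more of these steps the class's median, added to the barrier at B3LYP/def2-SVP, gave the barrier at B3LYP-D3(BJ)/def2-SVP to within 1.5 kcal/mol: on a next step of the class computed alike allow for that much. Held against this step: the sum, 21.5 kcal/mol, lies 0.2 kcal/mol from the barrier at B3LYP-D3(BJ)/def2-SVP, 21.3 kcal/mol: inside the allowance.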